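Which bonds change in the reaction `c1cc([C:9]([CH:7]=[C:10]=[O:1])=[O:2])ccn1.C[C:3]#[CH:4]>>C[c:3]1[c:10](=[O:1])[cH:7][c:9](-c2ccncc2)[o:2][cH:4]1`, and what does the calculation say about its barrier?

As drawn, from left to right, this step is a [4+2] cycloaddition of an alpha-oxoketene with an alkyne to a 4H-pyran-4-one.

Two bonds have to be made, O2-C4 and C10-C3, and none has to be broken outright; every other change keeps the same two atoms joined and alters only the order of the bond between them. The ketene partner is `[O:1]=[C:10]=[CH:7][C:9](=[O:2])c1ccncc1`. In it, C9 is a ketone carbon: it carries O2 by a double bond, C7 by a single bond, and a pyridine ring by a single bond to the ring carbon opposite the nitrogen. C7 bears one hydrogen and is joined to C10 by a double bond. C10 is the ketene carbon, with a further double bond to O1. The alkyne is `[CH:4]#[C:3]C`, propyne: a triple bond joins C3, which carries the methyl group, to C4, which carries one hydrogen.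

The four atoms O2, C9, C7 and C10 make up the unit that takes up the alkyne at its two ends, O2 and C10. O2 bonds to C4, the alkyne carbon with the hydrogen, and C10 bonds to C3, the alkyne carbon with the methyl group. Within the four-atom unit, O2-C9 drops to a single bond, C9-C7 rises to a double bond, and C7-C10 drops to a single bond. In the alkyne part, C4-C3 drops to a double bond. The hydrogens on C7 and C4 stay where they are.

New in `C[c:3]1[cH:4][o:2][c:9](-c2ccncc2)[cH:7][c:10]1=[O:1]` is a six-membered ring with O2 as its one oxygen, in which C10 bears O1 as a carbonyl oxygen, C9 the pyridine ring and C3 the methyl group.

Both barriers count from the separated molecules, at B3LYP-D3(BJ)/def2-SVP, with geometries and harmonic frequencies of that level, as ideal gases at 298.15 K and 1 atm each; in this class two molecules meet at the saddle point. From electronic to Gibbs free energy a barrier adds three changes: zero-point energy, thermal enthalpy, and entropy times minus the temperature. In electronic energy 16.0 kcal/mol, in free energy 28.8 kcal/mol: this reaction's correction comes to +12.8 kcal/mol. The entropy term alone comes to +12.1 kcal/mol: at the saddle point two molecules move as one unit, and free motion has turned into vibration. 239 reactions counted for the class: a median correction of +12.7 kcal/mol, four in five between +11.4 kcal/mol and +13.9 kcal/mol; here it lies inside that range. Among these reactions a correction of +12.7 kcal/mol brought the electronic barrier to the one in free energy, within a margin of 1.3 kcal/mol, in at least four cases in five. 16.0 kcal/mol plus 12.7 kcal/mol makes 28.7 kcal/mol; computed: 28.8 kcal/mol; the gap, 0.1 kcal/mol, lies inside the margin. With the geometries unchanged, a better level, ωB97M-V/def2-TZVP, gives this step an electronic barrier of 24.2 kcal/mol.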